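Let us stand at the reactant end of the path, with every bond still as drawn. On the board we have `Fc1ccc(-c2c[c:7]([O:11][CH2:6][CH:10]=[CH2:8])[cH:4][cH:1][cH:3]2)cc1`. An allyl group hangs from the ether oxygen O11, and O11 sits on ring carbon C7. Next to C7 in the ring is C4, which carries a hydrogen. The allyl chain runs from the methylene C6 on oxygen through C10 to the terminal methylene C8.

Now the other end, `Fc1ccc(C2=C[C:7](=[O:11])[C@H:4]([CH2:8][CH:10]=[CH2:6])[CH:1]=[CH:3]2)cc1`. The allyl group is attached to C4 through C8, and O11 has become a carbonyl oxygen on C7. So we can read the bookkeeping straight off the two drawings. C4-C8 forms. O11-C6 breaks. C7-O11 rises to a double bond, and C6-C10 rises to a double bond as well, while C10-C8 drops to a single bond. Going round, the atoms C4, C7, O11, C6, C10 and C8 make a ring of six at the transition state, and its shape in the calculation is a chair. The bonds C4-C1 and C1-C3 belong to the carbocycle, and C1 and C3 lie outside that ring of six.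

What do we want to know? Does the carbon-oxygen bond go and the carbon-carbon bond come at the same pace, or one after the other? Where on the path does the transition state lie? How high is the barrier?

Two conventions, so that we all read the board the same way. For the bonds, by bond order is meant the Wiberg bond order in the IAO basis. For the energies, the level is B3LYP-D3(BJ)/def2-SVP in the gas phase and the energies are given in electronic energy, unless something else is named; a barrier is counted from the minimum at the reactant end of the path.

We walk forward and stop at a place on the reactant side, with our eyes on the two ends of the allyl chain, C6 at the oxygen and C8 opposite C4: 26% into the stretch of the path in which the bonds change, the electronic energy at B3LYP-D3(BJ)/def2-SVP in the gas phase stands at 25.8 kcal/mol above the minimum at the reactant end of the path; C4-C8 is 2.45 Å long (bond order 0.12), O11-C6 is 1.78 Å long (0.66).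

The next thing to ask is where the top of the path lies. In this calculation the transition state comes at 54% of the stretch of the path in which the bonds change.

Beyond the top we look at the same two contacts again, on the product side: 73% into the stretch of the path in which the bonds change, the electronic energy at B3LYP-D3(BJ)/def2-SVP in the gas phase stands at 30.6 kcal/mol above the minimum at the reactant end of the path; C4-C8 is 1.97 Å long (bond order 0.62), O11-C6 is 2.30 Å long (0.13).

That brings us to the question of sequence, and here along the path O11-C6 changes before C4-C8.

The height remains. The path's own top corresponds to a barrier of 34.1 kcal/mol in electronic energy above the minimum at the reactant end of the path at B3LYP-D3(BJ)/def2-SVP in the gas phase. On the same geometries, the second level yields a barrier of 39.8 kcal/mol in electronic energy above the minimum at the reactant end of the path at ωB97M-V/def2-TZVP//B3LYP-D3(BJ)/def2-SVP in the gas phase.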